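`O=[N+]([O-])c1cccc(-[n:4]2[n:2][n:3][c:1](-c3ccccc3)[n:7]2)c1`

C1-N3 and N4-N2 are the two bonds to break in `O=[N+]([O-])c1cccc(-[n:4]2[n:2][n:3][c:1](-c3ccccc3)[n:7]2)c1>>O=[N+]([O-])c1cccc([N-:4][N+:7]#[C:1]c2ccccc2)c1.[N:2]#[N:3]`. No new bond joins atoms that were apart on the left. As drawn, from left to right, this step is a loss of dinitrogen from a 2-substituted tetrazole to a nitrile imine.

The left side holds one molecule, built around a five-membered ring of four nitrogens and one carbon. Going round the ring from the carbon, the atoms are C1, N3, N2, N4 and N7, and N7 is bonded back to C1. Two of these ring atoms carry a substituent. C1 bears an unsubstituted phenyl ring. N4 bears a second phenyl ring, and this one has a nitro group meta to the carbon attached to N4. N2, N3 and N7 carry nothing beyond their ring neighbours.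

The right side holds two molecules. The small one is dinitrogen, formed from N2 and N3, the adjacent pair of ring atoms lying between N4 and C1. N2-N3 is drawn there as a triple bond. The large one is the nitrile imine, an open chain of three atoms in the order N4, N7, C1. The five-membered ring is gone. C1-N7 is drawn as a triple bond. N7, at the centre of the chain, has a formal positive charge, and N4, at one end, has a formal negative charge. Neither end of the chain bears a hydrogen. C1 has two bonded partners on the right, N7 and the carbon of its phenyl ring.

Reaction energies are differences between the separate, relaxed molecules of the two sides; the comparison is of electronic energies in the gas phase; one set of geometries, optimised at B3LYP-D3(BJ)/def2-SVP, serves both levels. The reaction energy of this step is 17.9 kcal/mol at B3LYP-D3(BJ)/def2-SVP, 10.6 kcal/mol at B3LYP-D3(BJ)/def2-TZVP; the shift is -7.3 kcal/mol. For this class (274 counted steps), the same change of level shifts the reaction energy by -7.1 kcal/mol in the median, by -7.6 kcal/mol to -6.4 kcal/mol in eight of ten; this step, one of those counted, lies inside that span. As to a further step of the class, the estimate of the reaction energy at B3LYP-D3(BJ)/def2-TZVP is the value at B3LYP-D3(BJ)/def2-SVP less 7.1 kcal/mol, usually to within 0.7 kcal/mol, as far as that span reaches from the median; the margin tells how well the one level can stand in for the other in this class, not how accurate either is. Worked on this step, 17.9 kcal/mol less 7.1 kcal/mol makes 10.8 kcal/mol, where B3LYP-D3(BJ)/def2-TZVP gives 10.6 kcal/mol; the difference, 0.2 kcal/mol, is inside the margin.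

How often such an estimate holds was counted on some computed cases of the class; for further cases it may hold less often.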